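What did the forecaster have to go on? It saw the two drawn structures, the bonds that change, and the method and the medium. It saw no number from the calculation.

What do the structures say? The reactant is `C[C:6]1(/[C:3](=[CH:8]/N)[NH2:1])CC1N` and the product is `C[C:6]1([CH:8](N)[C-:3]=[NH2+:1])CC1N`. C6 is a ring atom of a three-membered carbon ring and also bears a methyl group. In the reactant C6 is bonded to C3, which bears the amino nitrogen N1 and is drawn with a double bond to C8. In the product C6 is bonded to C8. So C6-C8 forms and C6-C3 breaks, and the reacting atoms C6, C3 and C8 make a ring of three at the saddle point. The product is drawn with a negative formal charge on C3 and a positive one on N1, while the reactant is drawn with no formal charges.

How did the reasoning toward a barrier run? The forecaster reasoned that a neutral reactant is turned into a species with separated charges. It reasoned that no solvent is there to relieve that separation, so the product should lie above the reactant and the barrier should be very high. The forecaster thought that the small ring and the methyl group on C6 could steady the bridged arrangement. It thought that the two amino groups could help as well, one at the receiving carbon and one beside the carbon left behind.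

What was expected of the saddle point? The forecaster argued that the costly product should pull the transition state late. It expected the new bond from C6 to be largely made there and the old one to be mostly broken, so the forming contact should be the shorter of the two.

Which conventions apply to the numbers? For the energies, the level is B3LYP-D3/TZVP in the gas phase and the energies are given in electronic energy, unless something else is named; a barrier is counted from the reactant as the data set optimised it on its own. Bond orders and charges are ours, at B3LYP-D3(BJ)/def2-SVP on the geometries of the RGD1 data set; the energies are that set's own, at B3LYP-D3/TZVP; the set assigned the saddle point to this reaction with a trained classifier, and it reports no path followed from it at a DFT level. For the electronic quantities, the charges are IAO charges and the bond orders are of Wiberg's kind, in the IAO basis, at B3LYP-D3(BJ)/def2-SVP on the data set's geometries.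

Where does C6 stand at the saddle point? The calculation gives 1.95 Å for C6-C8 and 1.95 Å for C6-C3 at the transition state. It also gives a C6-C8 bond order of 0.46 and a C6-C3 bond order of 0.42. On the share of change in each: C6-C8 has made 48% of its change in bond order, and C6-C3 has made 59% of its change in bond order. On the pair as a whole: the two forming and breaking bonds have made 53% of their change in bond order on average.

What about the two bonds that only change their order? The calculation gives a C3-N1 bond order of 1.30 and a C3-C8 bond order of 1.29. The carbon that C6 leaves carries a charge of -0.20 e on C3.

How high is the climb? The calculation gives a barrier of 66.8 kcal/mol in electronic energy at B3LYP-D3/TZVP in the gas phase (above the reactant as the data set optimised it on its own). Between the two sides it gives a reaction energy in electronic energy at B3LYP-D3/TZVP in the gas phase (between the molecules of the two sides, each as the data set optimised it on its own) that comes to 34.8 kcal/mol. For the way back it gives a reverse barrier in electronic energy at B3LYP-D3/TZVP in the gas phase (above the product as the data set optimised it on its own) that comes to 32.0 kcal/mol.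

What became of each item? On the barrier: the blind forecast of 60.0 kcal/mol for the barrier in electronic energy at B3LYP-D3/TZVP in the gas phase (above the reactant as the data set optimised it on its own) was 6.8 kcal/mol too low. On the forming bond: the blind forecast of 1.90 Å for C6-C8 at the transition state was 0.05 Å too short, which counts as a hit. On the breaking bond: the forecast of 2.05 Å for C6-C3 was 0.10 Å too long, which counts as a hit. On the position of the saddle point: the blind forecast that the transition state would be late does not hold: the saddle point is central.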